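The reactant end of the path holds two molecules, `C1CC1[N+:7](=[CH2:5])[O-:9]` and `CC(=O)N(C)C[C:3]#[CH:4]`, and the step as drawn is `C1CC1[N+:7](=[CH2:5])[O-:9].CC(=O)N(C)C[C:3]#[CH:4]>>CC(=O)N(C)C[C:3]1=[CH:4][CH2:5][N:7](C2CC2)[O:9]1`. As drawn, from left to right, this step is a 1,3-dipolar cycloaddition of a nitrone to an alkyne.

In the nitrone, C5 is a methylene carbon joined by a double bond to N7. N7 bears a formal positive charge and a cyclopropyl ring, and O9, attached to N7, bears a formal negative charge. In the alkyne, C3 and C4 share a triple bond. C4 is the terminal carbon and keeps its hydrogen, while C3 carries a methylene group attached to the amide nitrogen.

Two bonds form. C5-C4 joins the methylene carbon of the nitrone to the terminal carbon of the alkyne, and O9-C3 joins the oxygen to the inner alkyne carbon. The product as drawn holds a ring of five atoms, with the cyclopropyl ring on N7 and the amide side chain on C3. In that drawing C5-N7 drops to a single bond, C4-C3 is a double bond, and N7-O9 is a single bond, as it is in the nitrone. The amide group and the cyclopropyl ring are drawn alike on both sides.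

The setting, unless another is named: electronic energy, B3LYP-D3(BJ)/def2-SVP, the gas phase, with a barrier measured from the complex of the two partners. Throughout, bond orders are Wiberg bond orders in the IAO basis.

How far apart do C5 and C4 stand, and O9 and C3, near the start of the stretch in which the bonds change? 3% of the way along the stretch of the path in which the bonds change, the electronic energy at B3LYP-D3(BJ)/def2-SVP in the gas phase lies 5.0 kcal/mol above the complex of the two partners; C5-C4 measures 2.63 Å (bond order 0.07), O9-C3 measures 2.51 Å (0.06).

Where does the transition state lie? The transition state is reached at 39% of the stretch of the path in which the bonds change.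

How high does the path stand at that saddle point? The calculation gives a 13.4 kcal/mol barrier above the complex of the two partners, in electronic energy at B3LYP-D3(BJ)/def2-SVP in the gas phase. Beside it stands a 16.9 kcal/mol barrier above the complex of the two partners, in electronic energy at ωB97M-V/def2-TZVP//B3LYP-D3(BJ)/def2-SVP in the gas phase.

How far have the two forming bonds come at the transition state? The two forming bonds have made 31% of their change in bond order at the transition state, on average: by that measure (under 40% early, over 60% late) it is early; where it lies on the way, in per cent of the stretch, is another measure. The path has a single stage.

Beyond the saddle point, the atoms to watch remain C5, C4, O9 and C3. 76% of the way along the stretch of the path in which the bonds change, the electronic energy at B3LYP-D3(BJ)/def2-SVP in the gas phase lies 10.0 kcal/mol below the complex of the two partners; C5-C4 measures 1.67 Å (bond order 0.88), O9-C3 measures 1.79 Å (0.71).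

At 76% of that stretch the path is not yet at its end: the energy there lies 32.4 kcal/mol above the minimum at the product end of the path. For the whole step the calculation finds a reaction energy that comes to -42.4 kcal/mol between the minima at the two ends of the path, in electronic energy at B3LYP-D3(BJ)/def2-SVP in the gas phase.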